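How high is the barrier for `CC(C)Oc1cn[c:9]([O:6]/[CH:2]=[N:1]/C)nc1>>CC(C)Oc1cn[c:9]([N:1](C)[CH:2]=[O:6])nc1`, and what does its transition state look like?

The first thing the forecaster thought on seeing these structures was that the lone pair on N1 would attack the ring carbon C9 while C9-O6 lengthened. Let us read the drawing slowly, so that you can follow that thought. On the left, O6 links C9 to C2, C2 is double-bonded to N1, and N1 carries a methyl group. On the right, N1 is bonded to C9 and C2 is double-bonded to O6. So C9-N1 forms and C9-O6 breaks, while O6-C2 rises to a double bond and C2-N1 drops to a single bond. The isopropoxy group on the ring stays untouched in the drawing.

As drawn, from left to right, this step is a Chapman rearrangement.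

Now stay with the forecaster for a moment, with nothing but those structures in hand. C9 stands between the two ring nitrogens. The forecaster judged that this place would readily accept the attack. The forecaster pictured C9 held in a tight arrangement with N1, C2 and O6. It reasoned that this tight arrangement would govern the barrier even with so ready a ring carbon. The forecaster argued that attack and departure would have to occur nearly together because N1 had to approach while O6 was still bound. Both the forming and the breaking bond should stand partly developed at the transition state and should be similar in length, and the carbon-oxygen bond should be slightly the shorter. The forecaster concluded that a tight entry and an exergonic outcome would balance, so the transition state should be central.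

We can now leave the drawing and turn to the calculation. What follows is free energy (low modes after Grimme, 1 atm) at ωB97X-D/def2-TZVP on geometries from B3LYP-D3(BJ)/def2-SVP in the gas phase, with each barrier counted from the reactant at its lowest located minimum, wherever nothing else is named. The path runs in one stage.

Start with the height of the climb. Keeping the structures of the saddle point and of the minima on both sides as B3LYP-D3(BJ)/def2-SVP gave them, the barrier in free energy (low modes after Grimme, 1 atm) above the reactant at its lowest located minimum in the gas phase is 36.9 kcal/mol at B3LYP-D3(BJ)/def2-SVP, 37.8 kcal/mol at B3LYP/6-31G(d), 35.8 kcal/mol at PBE0-D3(BJ)/def2-TZVP, 38.0 kcal/mol at ωB97X-D/6-311+G(d,p) and 38.5 kcal/mol at ωB97X-D/def2-TZVP. The blind forecast of 33.0 kcal/mol for the barrier in free energy (low modes after Grimme, 1 atm) above the reactant at its lowest located minimum at ωB97X-D/def2-TZVP//B3LYP-D3(BJ)/def2-SVP in the gas phase was 5.5 kcal/mol too low.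

Past the saddle point lies the product, with a reaction energy of -23.3 kcal/mol at ωB97X-D/def2-TZVP//B3LYP-D3(BJ)/def2-SVP in the gas phase, in free energy (low modes after Grimme, 1 atm), between the reactant and the product, each at its lowest located minimum.

A continuum around the molecule is the next thing to try. Going from the gas phase to the SMD (solvation model based on density) continuum model of acetonitrile at B3LYP-D3(BJ)/def2-SVP, in electronic energy, lowers the barrier, counted from the reactant at its lowest located minimum, by 1.4 kcal/mol. Going from the gas phase to the SMD (solvation model based on density) continuum model of toluene at B3LYP-D3(BJ)/def2-SVP, in electronic energy, lowers the barrier, counted from the reactant at its lowest located minimum, by 1.2 kcal/mol.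

Now for the geometry, one bond at a time, beginning with the bond to nitrogen. The structure at the end of the path has C9-N1 measuring 1.41 Å at the product end of the path, and the saddle region shows C9-N1 measuring 1.81 Å at the transition state. The forecast of 1.95 Å for C9-N1 was 0.14 Å too long, which counts as a hit.

The bond to oxygen is the other one to inspect. The path opens with C9-O6 measuring 1.38 Å at the reactant end of the path and reaches C9-O6 measuring 1.69 Å at the transition state. The forecast of 1.88 Å for C9-O6 was 0.19 Å too long.

Lengths are one measure, and bond orders give us a second. Bond orders are Wiberg bond orders in the IAO basis and charges are IAO charges, at B3LYP-D3(BJ)/def2-SVP. The ring carbon has C9-N1 with a bond order of 0.49 at the transition state and C9-O6 with a bond order of 0.55. The chain between the two heteroatoms has O6-C2 with a bond order of 1.30 and C2-N1 with a bond order of 1.60.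

Look at the charges on those heteroatoms as well. The path takes N1 from a charge of -0.32 e on N1 at the reactant end of the path to a charge of -0.21 e on N1 at the transition state. Over that stretch O6 moves from a charge of -0.31 e on O6 at the reactant end of the path to a charge of -0.38 e on O6 at the transition state.

That leaves the question of how far the reaction has come at its saddle point. Along the path C9-N1 and C9-O6 change together. C9-N1 has made 46% of its change in bond order at the transition state, and C9-O6 has made 42% of its change in bond order. On average the two forming and breaking bonds stand at 44% of their change in bond order, with a synchronicity of 0.95 at the transition state. The blind forecast that the transition state would be central holds: this is a central transition state.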